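Which groups sit on the reacting atoms of `[CH:7]#[N+:4][O-:2].COC(=O)[C:5]#[C:9]C(F)(F)F>>COC(=O)[c:5]1[cH:7][n:4][o:2][c:9]1C(F)(F)F`? In the nitrile oxide `[CH:7]#[N+:4][O-:2]`, C7 carries a single hydrogen and is triply bonded to N4, which bears the formal positive charge; O2, attached to N4, bears the formal negative charge. In the alkyne `COC(=O)[C:5]#[C:9]C(F)(F)F`, C5 carries the methyl ester group and C9 the trifluoromethyl group, with the triple bond C5-C9 between them.

The step drawn here, read from left to right, is a 1,3-dipolar cycloaddition of a nitrile oxide to an alkyne.

Which atoms are joined? Two bonds form. C7-C5 links the carbon end of the nitrile oxide to the alkyne carbon with the ester group, and O2-C9 links the oxygen end to the alkyne carbon with the trifluoromethyl group.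

What is new in the product? The molecule `COC(=O)[c:5]1[cH:7][n:4][o:2][c:9]1C(F)(F)F` holds a five-membered ring of C5, C7, N4, O2 and C9, and it has no formal charges. C7-N4 and C5-C9, triple bonds on the left, are ring bonds on the right, and O2 now links N4 to C9.

Electronic energies in the gas phase, barriers from the separated molecules; both levels on geometries from B3LYP-D3(BJ)/def2-SVP. 12.5 kcal/mol at M06-2X/def2-TZVP, 10.5 kcal/mol at ωB97M-V/def2-TZVP: this step's barrier moves by -2.0 kcal/mol between the two. Over 138 steps of the class, computed alike, that change has a median of -3.0 kcal/mol; its middle eight tenths run from -3.8 kcal/mol to -1.6 kcal/mol: this step lies inside that span. A next step of this class computed alike: its barrier at M06-2X/def2-TZVP plus the class's median, give or take 1.4 kcal/mol, is what to expect at ωB97M-V/def2-TZVP: it held in eight of ten or more of these steps. Two distances for this step: 2.0 kcal/mol between its barriers at M06-2X/def2-TZVP and at ωB97M-V/def2-TZVP as they stand, 1.0 kcal/mol once the median is added (9.5 kcal/mol): the latter is within the allowance. This step is one of the 138 steps counted.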